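`Fc1ccccc1/[CH:2]=[CH:6]\[CH2:3][O:1][C:5](C(F)(F)F)=[NH:4]`

Look first at what sits on the reacting atoms. C5 carries a trifluoromethyl group and is bonded to both O1 and N4, with a double bond to N4. O1 leads to the methylene carbon C3, and C3 is joined to C6. C6 and C2 share a cis double bond, and C2 carries an aryl ring with an ortho fluorine.

Here is the step as drawn: `Fc1ccccc1/[CH:2]=[CH:6]\[CH2:3][O:1][C:5](C(F)(F)F)=[NH:4]>>Fc1ccccc1[C@@H:2]([NH:4][C:5](C(F)(F)F)=[O:1])[CH:6]=[CH2:3]`.

The step drawn here, read from left to right, is a [3,3]-sigmatropic rearrangement of an allylic imidate to an amide (the Overman type).

What changes? N4-C2 forms and O1-C3 breaks. C5-O1 rises to a double bond, N4-C5 drops to a single bond, C3-C6 rises to a double bond, and C6-C2 drops to a single bond. At the saddle point the reacting atoms form a ring of six atoms, a chair.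

Now, how high should the barrier be from the structures alone? The forecaster reasoned that this shift would create no charges, so the barrier should be moderate. It expected the trifluoromethyl group to weaken O1-C3 and ease the barrier a little. The aryl group on C2 should stabilize partial positive character there. The cis double bond should take back part of that help in the chair.

And the reaction energy? The forecaster reasoned that turning an imidate into an amide would be strongly downhill. The lost conjugation between ring and alkene should cost something back. A terminal vinyl group in place of an internal alkene should cost something too. The net should still be clearly exothermic.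

Time for energies: here the level is ωB97M-V/def2-TZVP//B3LYP-D3(BJ)/def2-SVP in the gas phase, energies are told in electronic energy and a barrier is measured from the reactant at its lowest located minimum, save where something else is named.

So how high is the saddle point? The calculation finds a barrier of 37.4 kcal/mol at ωB97M-V/def2-TZVP//B3LYP-D3(BJ)/def2-SVP in the gas phase, in electronic energy, above the reactant at its lowest located minimum.

The blind forecast of 28.0 kcal/mol for the barrier in electronic energy above the reactant at its lowest located minimum at ωB97M-V/def2-TZVP//B3LYP-D3(BJ)/def2-SVP in the gas phase lies 9.4 kcal/mol under the calculated value.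

Is that the only barrier you can quote? Take the next kind of energy, and you have a barrier of 36.1 kcal/mol at ωB97M-V/def2-TZVP//B3LYP-D3(BJ)/def2-SVP in the gas phase, in electronic energy with zero-point energy, above the reactant at its lowest located minimum.

The next quantity is the heat taken up at constant pressure in going from the reactant to the transition state.

For this saddle point you get a barrier of 35.6 kcal/mol at ωB97M-V/def2-TZVP//B3LYP-D3(BJ)/def2-SVP in the gas phase, in enthalpy, above the reactant at its lowest located minimum.

Free energy comes next, where the harmonic treatment yields a barrier of 38.3 kcal/mol at ωB97M-V/def2-TZVP//B3LYP-D3(BJ)/def2-SVP in the gas phase, in free energy (harmonic, 1 atm), above the reactant at its lowest located minimum.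

Treat the low modes after Grimme, and you find a barrier of 37.4 kcal/mol at ωB97M-V/def2-TZVP//B3LYP-D3(BJ)/def2-SVP in the gas phase, in free energy (low modes after Grimme, 1 atm), above the reactant at its lowest located minimum.

What about the standard state? The harmonic treatment then gives a barrier of 38.3 kcal/mol at ωB97M-V/def2-TZVP//B3LYP-D3(BJ)/def2-SVP in the gas phase, in free energy (harmonic, 1 M), above the reactant at its lowest located minimum.

The Grimme treatment gives a barrier of 37.4 kcal/mol at ωB97M-V/def2-TZVP//B3LYP-D3(BJ)/def2-SVP in the gas phase, in free energy (low modes after Grimme, 1 M), above the reactant at its lowest located minimum.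

Where does the step lead? The path has a -22.5 kcal/mol reaction energy at ωB97M-V/def2-TZVP//B3LYP-D3(BJ)/def2-SVP in the gas phase, in electronic energy, between the minima at the two ends of the path.

The geometry calculation has a -23.0 kcal/mol reaction energy at B3LYP-D3(BJ)/def2-SVP in the gas phase, in electronic energy, between the minima at the two ends of the path.

The step also has a -15.3 kcal/mol reaction energy at ωB97M-V/def2-TZVP//B3LYP-D3(BJ)/def2-SVP in the gas phase, in electronic energy, between the reactant and the product, each at its lowest located minimum.

The blind forecast of -13.0 kcal/mol for the reaction energy in electronic energy between the reactant and the product, each at its lowest located minimum at ωB97M-V/def2-TZVP//B3LYP-D3(BJ)/def2-SVP in the gas phase lies 2.3 kcal/mol over the calculated value.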